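Start with what is drawn. The reactant `N#[C:6][CH:7](N)[C:2](=O)[NH2:8]` has one central carbon, C7, that carries four different things: a hydrogen, an amino group, the cyano group through C6, and the primary amide through its carbonyl carbon C2. The amide nitrogen N8 sits on C2, so N8 and C6 are both one atom away from the C7-C2 link, on either side of it. The products are `N[CH:7]=[C:2]=O` and `N#[C:6][NH2:8]`. To get there the cyano carbon must change partners. N8-C6 forms, C7-C6 breaks, C2-N8 breaks, and C7-C2 rises to a double bond. The reacting atoms C2, N8, C6 and C7 make up a ring of four atoms at the transition state.

What would one make of this from the structures alone? The forecaster reasoned that a tight ring of four atoms and the cleavage of a strong amide bond should make the step costly. It reasoned that the lone pair on N8 is partly tied up with the carbonyl group, so that N8 should be a poor attacker on C6. The forecaster thought that only the closing of N8 onto C6 could set things going, since the two breaking bonds would gain nothing by stretching on their own. The new bond was therefore expected to change ahead of C7-C6, with both cleavages coming in a later phase. The forecaster pictured a single transition state with two recognisable stages, addition and then fragmentation. The forecaster judged the fragmentation strongly uphill, so the transition state should look like the products and be late.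

Now to the path itself, from the reactant end onward. On conventions, the level is B3LYP-D3(BJ)/def2-SVP in the gas phase and the energies are given in electronic energy, unless something else is named; a barrier is counted from the minimum at the reactant end of the path. For the bonds, the bond orders are of Wiberg's kind, in the IAO basis and the charges are IAO charges.

The place to look at the start is the gap between the amide nitrogen and the cyano carbon, alongside the two bonds that are due to go. 24% into the stretch of the path in which the bonds change, the electronic energy at B3LYP-D3(BJ)/def2-SVP in the gas phase stands at 57.3 kcal/mol above the minimum at the reactant end of the path; N8-C6 is 1.90 Å long (bond order 0.27), C7-C6 is 1.50 Å long (0.95), C2-N8 is 1.57 Å long (0.86).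

Next, watch the same three bonds at the top of the profile. 56% into that stretch the energy stands at 82.5 kcal/mol; N8-C6 is 1.50 Å long (bond order 0.84), C7-C6 is 1.64 Å long (0.70), C2-N8 is 2.04 Å long (0.39). This point is the saddle point of the step: the transition state comes at 56% of the stretch of the path in which the bonds change. Concerning its position, the blind forecast that the transition state would be late does not hold: judged by how far the bond changes have come, the transition state is central.

How do the three bonds stand against each other there? In the computed structure N8-C6 is further along than C7-C6 at the transition state, and at the transition state, C7-C6 is less advanced than C2-N8.

The sequence over the whole path can be read from where each bond passes its midpoint. For the new bond, N8-C6 is half changed at 42% of the stretch of the path in which the bonds change. For the link between the central carbon and the cyano carbon, C7-C6 is half changed at 70% of that stretch. For the amide bond, C2-N8 is half changed at 42% of that stretch, and along the path C2-N8 changes before C7-C6. As for the sequence, the blind forecast that N8-C6 would change before C7-C6 along the path holds: along the path N8-C6 changes before C7-C6. The forecast that the path would run in two stages does not hold: the path has a single stage.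

That leaves the height of the climb. The calculation finds a barrier of 82.5 kcal/mol in electronic energy above the minimum at the reactant end of the path at B3LYP-D3(BJ)/def2-SVP in the gas phase. A second energy on the same geometries comes out as a barrier of 85.6 kcal/mol in electronic energy above the minimum at the reactant end of the path at ωB97M-V/def2-TZVP//B3LYP-D3(BJ)/def2-SVP in the gas phase. On the height, the blind forecast of 55.0 kcal/mol for the barrier in electronic energy above the minimum at the reactant end of the path at B3LYP-D3(BJ)/def2-SVP in the gas phase lies 27.5 kcal/mol under the calculated value.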